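How close can someone get to the barrier and the transition state of this ester from the structures alone?

Let us begin with what the forecaster could see, and what not. It could see the structures and the list of bonds that change. It could see no number of the calculation. You can read the same drawing yourself: `COC[C@H:4]([CH3:9])[O:7][C:2](C)=[O:3]>>COC[CH:4]=[CH2:9].C[C:2](=[O:7])[OH:3]`.

The step drawn here, read from left to right, is an ester pyrolysis (syn elimination of an acid from a carboxylic or carbonic ester).

Go through the labels slowly. C4 carries O7, the methyl carbon C9 and a methoxymethyl group. O7 is joined to C2, and C2 carries the carbonyl oxygen O3 and a methyl group. H9 sits on C9. The drawing has H9-O3 forming, while H9-C9 and C4-O7 break. C9-C4 rises to a double bond, O7-C2 rises to a double bond, and C2-O3 drops to a single bond. Walking around the reacting atoms gives H9, C9, C4, O7, C2 and O3, a ring of six atoms.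

Now follow the reasoning from those structures. The forecaster pictured a unimolecular elimination through a cyclic transition state with no charged intermediate. It reasoned that O3 would reach over to take H9 from C9 while C4-O7 stretched. The forecaster reasoned that a secondary carbon at C4 would ease the stretch of the breaking bond. The forecaster thought the methoxymethyl group would be a mildly withdrawing spectator and would nearly cancel that advantage. The forecaster expected no acidifying help at C9 from an unactivated methyl group. The forecaster argued that the cost would lie in weakening a strong carbon-hydrogen bond and a carbon-oxygen bond at once. The forecaster concluded with a single figure for the barrier in free energy. The forecaster pictured H9 roughly midway between C9 and O3, and it guessed a length for each of those two bonds. The forecaster judged that a stretched carbon-oxygen bond and a hydrogen in mid-transfer would balance into a central transition state.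

Now open the calculation. The path has a single stage, and the saddle point carries a single imaginary frequency of 1276i cm-1.

Take the moving hydrogen from its carbon side, where the optimised structures have H9-C9 at 1.10 Å at the reactant end of the path and H9-C9 at 1.32 Å at the transition state. The forecast of 1.35 Å for H9-C9 came out 0.03 Å too long, which counts as a hit.

The oxygen side of the transfer has H9-O3 at 0.98 Å at the product end of the path and H9-O3 at 1.31 Å at the transition state. The forecast of 1.25 Å for H9-O3 came out 0.06 Å too short, which counts as a hit.

The carbon-oxygen bond that breaks shows C4-O7 at 1.45 Å at the reactant end of the path and C4-O7 at 2.08 Å at the transition state.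

Lengths are one measure, and electron sharing is another. Bond orders are Wiberg bond orders in the IAO basis and charges are IAO charges, at B3LYP-D3(BJ)/def2-SVP. The three bonds that form and break carry a bond order of 0.36 for H9-O3 at the transition state, a bond order of 0.47 for H9-C9 and a bond order of 0.30 for C4-O7. The bond order of C4-O7 at the transition state, 0.30, is smaller than that of H9-C9, 0.47. The heavy-atom bonds of the ring carry a bond order of 1.36 for C9-C4 at the transition state, a bond order of 1.46 for O7-C2 and a bond order of 1.42 for C2-O3.

Look at the charges in pairs. The moving hydrogen pairs 0.14 e on H9 at the reactant end of the path with 0.28 e on H9 at the transition state. The oxygen O7 pairs -0.36 e on O7 at the reactant end of the path with -0.50 e on O7 at the transition state.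

How far has each bond come at the saddle point? H9-O3 has made 46% of its change in bond order, H9-C9 has made 52% of its change in bond order, and C4-O7 has made 67% of its change in bond order. On average the three forming and breaking bonds stand at 55% of their change in bond order, and the step has a synchronicity of 0.89 at the transition state. As for the look of the transition state, the blind forecast that the transition state would be central holds: the transition state is central.

That leaves the energy. What follows is free energy (harmonic, 1 atm) at ωB97M-V/def2-TZVP on geometries from B3LYP-D3(BJ)/def2-SVP in the gas phase wherever nothing else is named, with each barrier counted from the reactant at its lowest located minimum. For the two sides of the step, the calculation has a reaction energy in free energy (harmonic, 1 atm) between the separate, relaxed molecules of the two sides at ωB97M-V/def2-TZVP//B3LYP-D3(BJ)/def2-SVP in the gas phase that comes to 5.5 kcal/mol. For the climb to the saddle point, on the geometries optimised at B3LYP-D3(BJ)/def2-SVP, the saddle point's and those of the minima on both sides, the barrier in free energy (harmonic, 1 atm) above the reactant at its lowest located minimum in the gas phase comes to 41.9 kcal/mol at B3LYP-D3(BJ)/def2-SVP, 48.9 kcal/mol at M06-2X/def2-TZVP, 44.1 kcal/mol at PBE0-D3(BJ)/def2-SVP, 45.2 kcal/mol at ωB97X-D/6-311+G(d,p) and 46.2 kcal/mol at ωB97M-V/def2-TZVP. The blind forecast of 44.0 kcal/mol for the barrier in free energy (harmonic, 1 atm) above the reactant at its lowest located minimum at ωB97M-V/def2-TZVP//B3LYP-D3(BJ)/def2-SVP in the gas phase came out 2.2 kcal/mol too low.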